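Which bonds have to be made and broken, by atom label, in `CCC[C:9]#[N+:8][N-:7][C:1](c1ccccc1)=[O:6]>>CCC[c:9]1[n:8][n:7][c:1](-c2ccccc2)[o:6]1`? The step drawn here, read from left to right, is a ring closure of an N-acyl nitrile imine to a 1,3,4-oxadiazole. C9-O6 is the one new bond to make, no bond has to break outright, and three drawn bonds change order along the way. Read the starting material from the alkyl end. A propyl group sits on C9, joined through its methylene end. C9 carries a triple bond to N8, N8 is joined by a single bond to N7, and N7 by a single bond to C1. C1 carries a phenyl group and a double bond to O6. The formal charges stand side by side: plus on N8, minus on N7. That makes an open chain of five atoms, C9, N8, N7, C1 and O6, with a carbon at one end and a carbonyl oxygen at the other, and those two ends are the atoms to be joined. C9 holds no hydrogen, and neither does C1; each has one carbon substituent. The two nitrogens carry no substituent at all. In the product, written with localised bonds, C9-O6 closes a five-membered ring. C1-O6 drops to a single bond, N7-C1 rises to a double bond, and C9-N8 goes from a triple bond to a double bond. The formal charges are gone, and the ring now bears the propyl group on C9 and the phenyl group on C1. Gas phase, electronic energies, barriers from the reactant at its lowest located minimum; the geometries come from B3LYP-D3(BJ)/def2-SVP. From B3LYP/def2-SVP to B3LYP-D3(BJ)/def2-SVP this step's barrier goes from 8.4 kcal/mol to 7.7 kcal/mol: by -0.7 kcal/mol. Among the 97 steps of its class computed alike the median move is -1.1 kcal/mol; between -1.2 kcal/mol and -0.8 kcal/mol lie eight of ten: this step lies over the upper end of that span. The barrier at B3LYP/def2-SVP with the class's median added came within 0.3 kcal/mol of the barrier at B3LYP-D3(BJ)/def2-SVP in eight of ten or more of these steps: allow for as much on a next step of the class. This step's own sum, 7.3 kcal/mol, misses its barrier at B3LYP-D3(BJ)/def2-SVP by 0.4 kcal/mol: more than the allowance; with nothing added the two barriers lie 0.7 kcal/mol apart; this step is itself among the 97 steps counted.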